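`CC(C)(C)[O-:7].[CH3:6][Br:5]`

Two bonds to track. O7-C6 forms. C6-Br5 breaks. That is the whole bookkeeping, and I write it down as `CC(C)(C)[O-:7].[CH3:6][Br:5]>>CC(C)(C)[O:7][CH3:6].[Br-:5]`.

I look at the players. The oxygen partner is `CC(C)(C)[O-:7]`. O7 carries the formal negative charge and is bonded to a carbon that holds three methyl groups. The other partner is `[CH3:6][Br:5]`. C6 is a methyl carbon with three hydrogens and one bromine, Br5. On the product side I need `CC(C)(C)[O:7][CH3:6]`, where O7 is bonded to two carbons, and `[Br-:5]`, where the negative charge now stands on the bromine alone. The charge moves from O7 to Br5. Nothing else in the skeleton changes.

Now my questions. Does the path have one stage or several? Where on it does the transition state lie? How high is the climb? And where do the two bonds stand at the reactant end and toward the product end?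

Before I read any bond order I fix what the word means: the bond orders are of Wiberg's kind, in the IAO basis and the charges are IAO charges. Before any energy I fix the convention as well: what follows is electronic energy at B3LYP-D3(BJ)/ma-def2-SVP (with p functions on hydrogen) in a conductor-like polarizable continuum model of acetonitrile wherever nothing else is named, with each barrier counted from the complex of the two partners; the geometries were optimised in that medium too.

I start with the shape of the path. The path runs in one stage. Good, no intermediate to look for.

I go to the reactant end and look at the gap between O7 and C6 and at the length of the bond to Br5. In the calculation, at 3% of the stretch of the path in which the bonds change the electronic energy at B3LYP-D3(BJ)/ma-def2-SVP (with p functions on hydrogen) in a conductor-like polarizable continuum model of acetonitrile is 2.2 kcal/mol above the complex of the two partners, with O7-C6 at 2.79 Å (bond order 0.05), C6-Br5 at 2.00 Å (0.93).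

Next I want the top. The transition state lies at 43% of the stretch of the path in which the bonds change. As for its character, judged by how far the bond changes have come, the transition state is early.

What do the atoms look like there? I look again at both distances around C6: at 43% of the stretch of the path in which the bonds change the electronic energy at B3LYP-D3(BJ)/ma-def2-SVP (with p functions on hydrogen) in a conductor-like polarizable continuum model of acetonitrile is 4.8 kcal/mol above the complex of the two partners, with O7-C6 at 2.33 Å (bond order 0.24), C6-Br5 at 2.23 Å (0.68).

Then I ask how far along each bond reaches its midpoint. For the oxygen side, O7-C6 is half changed at 60% of the stretch of the path in which the bonds change. For the bromine side, C6-Br5 is half changed at 54% of that stretch.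

Now I move past the top, toward the products. I watch the same two distances and the energy. The computed path shows that at 76% of the stretch of the path in which the bonds change the electronic energy at B3LYP-D3(BJ)/ma-def2-SVP (with p functions on hydrogen) in a conductor-like polarizable continuum model of acetonitrile is 13.4 kcal/mol below the complex of the two partners, with O7-C6 at 1.85 Å (bond order 0.71), C6-Br5 at 2.64 Å (0.17).

The height of the climb remains, and I want it stated as a barrier. The optimised structures yield a barrier in electronic energy above the complex of the two partners at B3LYP-D3(BJ)/ma-def2-SVP (with p functions on hydrogen) in a conductor-like polarizable continuum model of acetonitrile that comes to 4.8 kcal/mol. A second energy evaluation on the same geometries yields a barrier in electronic energy above the complex of the two partners at ωB97M-V/def2-TZVP//B3LYP-D3(BJ)/ma-def2-SVP (with p functions on hydrogen) in a conductor-like polarizable continuum model of acetonitrile that comes to 6.8 kcal/mol.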